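In the diene `c1coc(/[CH:5]=[CH:8]/[CH:4]=[CH2:1])c1` a 2-furyl group sits on C5, one terminus of the diene, and in `F/[CH:5]=[CH:8]/[CH:4]=[CH2:1]` a fluorine atom takes that place. The other terminus, C1, is an unsubstituted methylene end. The partner in both reactions is the aldehyde `c1coc([CH:6]=[O:9])n1`, with an oxazole ring on the carbonyl carbon C6. The reaction of the 2-furyl member is drawn as `c1coc(/[CH:5]=[CH:8]/[CH:4]=[CH2:1])c1.c1coc([CH:6]=[O:9])n1>>c1coc([C@H:5]2[CH:8]=[CH:4][CH2:1][C@@H:6](c3ncco3)[O:9]2)c1`. Two bonds must form, C1-C6 and C5-O9, and the product carries a ring of six atoms. Along the way C1-C4, C8-C5 and C6-O9 drop to single bonds, and C4-C8 rises to a double bond. The group that varies stands on C5, an atom that gains a bond.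

The forecaster reasoned that the diene would supply electrons to the aldehyde. It reasoned that C1-C6 would lead and that positive charge would then gather on the allylic stretch out to C5. A 2-furyl group on C5 should spread that charge through its ring and raise the filled orbital of the diene. Fluorine should give only weak help at C5, and it would pull electrons out of the diene and leave C1 less nucleophilic. The forecaster concluded that the 2-furyl member would have the lower barrier. It guessed the size of the gap as well.

Unless something else is named, barriers are counted from the separated molecules and given in electronic energy, in the gas phase, at ωB97M-V/def2-TZVP//B3LYP-D3(BJ)/def2-SVP. The blind forecast that the 2-furyl member would have the lower barrier does not hold: the barrier in electronic energy above the separated molecules at ωB97M-V/def2-TZVP//B3LYP-D3(BJ)/def2-SVP in the gas phase for the fluoro member, 19.4 kcal/mol, is lower than that for the 2-furyl member, 20.5 kcal/mol. For the size of the gap, the blind forecast of 3.0 kcal/mol for the gap by which the 2-furyl member would lie below the other, both barriers taken in electronic energy above the separated molecules at ωB97M-V/def2-TZVP//B3LYP-D3(BJ)/def2-SVP in the gas phase, came out 4.1 kcal/mol too large. In the calculation, the barrier in electronic energy above the separated molecules at ωB97M-V/def2-TZVP//B3LYP-D3(BJ)/def2-SVP in the gas phase of the fluoro member lies 1.1 kcal/mol below that of the 2-furyl member. For comparison, the barrier in electronic energy above the separated molecules at B3LYP-D3(BJ)/def2-SVP in the gas phase for the fluoro member, 15.0 kcal/mol, is lower than that for the 2-furyl member, 17.2 kcal/mol.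

For the saddle points that come next, the bond orders are of Wiberg's kind, in the IAO basis and the charges are IAO charges, at B3LYP-D3(BJ)/def2-SVP. The varied group stands on C5, and the bond to look at is C5-O9. C5-O9 at the transition state of the fluoro member, 1.99 Å, is shorter than that bond at the transition state of the 2-furyl member, 2.16 Å. At the other new bond, C1-C6 at the transition state of the 2-furyl member, 1.91 Å, is shorter than that bond at the transition state of the fluoro member, 2.08 Å. Inside the 2-furyl member, C1-C6 is further along than C5-O9 at the transition state of the 2-furyl member. Along the path, the transition state of the 2-furyl member is central, and the transition state of the fluoro member is early. On the ends of C5-O9, the charge on C5 at the transition state of the fluoro member, 0.30 e, is more positive than that at the transition state of the 2-furyl member, -0.02 e, and the charge on O9 at the transition state of the 2-furyl member, -0.49 e, is more negative than that at the transition state of the fluoro member, -0.45 e. At the ends of the other new bond, the two members are about the same in the charge on C1 and the charge on C6, all at the transition state. The step closes with the product ring, and the reaction energy in electronic energy between the separate, relaxed molecules of the two sides at ωB97M-V/def2-TZVP//B3LYP-D3(BJ)/def2-SVP in the gas phase for the 2-furyl member, -23.4 kcal/mol, is higher than that for the fluoro member, -36.2 kcal/mol.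

Which distance at the transition state goes with the barrier in this pair?

In this pair the lower barrier in electronic energy above the separated molecules at ωB97M-V/def2-TZVP//B3LYP-D3(BJ)/def2-SVP in the gas phase goes with the shorter C5-O9 distance at the transition state.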